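Look at the drawing with me: `CC[C:4]#[N+:8][O-:1].C/[CH:5]=[CH:2]/C(F)(F)F>>CC[C:4]1=[N:8][O:1][C@H:2](C(F)(F)F)[C@H:5]1C`. On the left, C4 carries an ethyl group and is triply bonded to N8, which bears O1. In the alkene, C5 carries a methyl group and C2 carries the trifluoromethyl group, so both alkene carbons are substituted. The step drawn here, read from left to right, is a 1,3-dipolar cycloaddition of a nitrile oxide to an alkene. What has to change? Two bonds form, C4-C5 and O1-C2, while C5-C2 drops to a single bond and C4-N8 drops to a double bond. You can see that the product is a five-membered ring holding C4, N8, O1, C2 and C5.

What would you expect from these structures alone? The forecaster reasoned that the trifluoromethyl group would lower the empty orbital of the alkene and speed the reaction relative to a plain alkene. The forecaster thought that substitution on both alkene carbons would push the barrier upward. The forecaster expected a strongly exothermic step since a carbon-carbon pi bond and one pi bond of the nitrile oxide would become two sigma bonds in a stable ring. The forecaster assumed that the adjacent ring substituents would take a little away from that gain.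

So how high is the climb? The setting, unless another is named: electronic energy, ωB97M-V/def2-TZVP//B3LYP-D3(BJ)/def2-SVP, the gas phase, with a barrier measured from the separated molecules. The calculation gives a barrier of 14.7 kcal/mol in electronic energy above the separated molecules at ωB97M-V/def2-TZVP//B3LYP-D3(BJ)/def2-SVP in the gas phase. The blind forecast of 13.5 kcal/mol for the barrier in electronic energy above the separated molecules at ωB97M-V/def2-TZVP//B3LYP-D3(BJ)/def2-SVP in the gas phase came out 1.2 kcal/mol too low, which counts as a hit.

But which number do you quote as the barrier? Go through the kinds of energy one at a time. Zero-point energy gives you a barrier of 15.5 kcal/mol in electronic energy with zero-point energy above the separated molecules at ωB97M-V/def2-TZVP//B3LYP-D3(BJ)/def2-SVP in the gas phase. Enthalpy brings a barrier of 15.0 kcal/mol in enthalpy above the separated molecules at ωB97M-V/def2-TZVP//B3LYP-D3(BJ)/def2-SVP in the gas phase. Then free energy enters with a barrier of 28.1 kcal/mol in free energy (harmonic, 1 atm) above the separated molecules at ωB97M-V/def2-TZVP//B3LYP-D3(BJ)/def2-SVP in the gas phase.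

What does the treatment of low modes after Grimme do? It places each vibration's entropy between that of a harmonic oscillator and that of a free rotor, the softer the vibration the closer to the rotor. With that treatment you read a barrier of 29.1 kcal/mol in free energy (low modes after Grimme, 1 atm) above the separated molecules at ωB97M-V/def2-TZVP//B3LYP-D3(BJ)/def2-SVP in the gas phase.

Now change the standard state. The harmonic treatment gives you a barrier of 26.2 kcal/mol in free energy (harmonic, 1 M) above the separated molecules at ωB97M-V/def2-TZVP//B3LYP-D3(BJ)/def2-SVP in the gas phase. The Grimme treatment gives you a barrier of 27.2 kcal/mol in free energy (low modes after Grimme, 1 M) above the separated molecules at ωB97M-V/def2-TZVP//B3LYP-D3(BJ)/def2-SVP in the gas phase.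

Where does the step lead? The path delivers a -42.0 kcal/mol reaction energy in electronic energy between the minima at the two ends of the path at ωB97M-V/def2-TZVP//B3LYP-D3(BJ)/def2-SVP in the gas phase. You also meet a -33.2 kcal/mol reaction energy in electronic energy between the minima at the two ends of the path at B3LYP-D3(BJ)/def2-SVP in the gas phase. The calculation adds a -48.0 kcal/mol reaction energy in electronic energy between the separate, relaxed molecules of the two sides at ωB97M-V/def2-TZVP//B3LYP-D3(BJ)/def2-SVP in the gas phase. The blind forecast of -46.0 kcal/mol for the reaction energy in electronic energy between the separate, relaxed molecules of the two sides at ωB97M-V/def2-TZVP//B3LYP-D3(BJ)/def2-SVP in the gas phase came out 2.0 kcal/mol too high, which counts as a hit.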